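`C=C/[CH:6]=[N+:7](/C)[O-:2].CCO[C:5](C)=[CH2:1]`

Five atoms make up the ring in which the bonds change: C6, N7, O2, C1 and C5. The reaction as drawn is `C=C/[CH:6]=[N+:7](/C)[O-:2].CCO[C:5](C)=[CH2:1]>>C=C[C@@H:6]1[N:7](C)[O:2][CH2:1][C@:5]1(C)OCC`. The step drawn here, read from left to right, is a 1,3-dipolar cycloaddition of a nitrone to an alkene.

In the dipole `C=C/[CH:6]=[N+:7](/C)[O-:2]`, the carbon C6 is doubly bonded to N7, a nitrogen that carries a formal positive charge and a methyl group. N7 is also bonded to O2, the oxygen with the formal negative charge. C6 bears a vinyl group as well, and that group stands unchanged on the same carbon in the product. In the alkene `CCO[C:5](C)=[CH2:1]`, the methylene end C1 is doubly bonded to C5, and C5 carries a methyl group and an ethoxy group.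

Two bonds form: C6-C5 joins the dipole's carbon to the substituted carbon of the alkene, and O2-C1 joins the oxygen to the methylene end. Each of them links one partner to the other, and both stand in the ring of the drawn product `C=C[C@@H:6]1[N:7](C)[O:2][CH2:1][C@:5]1(C)OCC`. There, C6-N7 drops to a single bond and C5-C1 drops to a single bond. The drawn product keeps the link between N7 and O2, and the ring runs C6, N7, O2, C1, C5. Neither N7 nor O2 carries a formal charge in it. The calculation follows the endo transition state, with methyl as the reference group.

The drawing leaves open how the energy runs along this path. The setting, unless another is named: electronic energy, B3LYP-D3(BJ)/def2-SVP, the gas phase, with a barrier measured from the complex of the two partners. Throughout, by bond order is meant the Wiberg bond order in the IAO basis, by charge the IAO charge.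

The atoms to read on the climb are C6 with C5 and O2 with C1: at 23% of the stretch of the path in which the bonds change, the electronic energy at B3LYP-D3(BJ)/def2-SVP in the gas phase is 20.9 kcal/mol above the complex of the two partners, with C6-C5 at 2.53 Å (bond order 0.11), O2-C1 at 2.22 Å (0.16).

How high is the saddle point? The calculation gives a 29.6 kcal/mol barrier at B3LYP-D3(BJ)/def2-SVP in the gas phase, in electronic energy, above the complex of the two partners. Beside it stands a 32.1 kcal/mol barrier at ωB97M-V/def2-TZVP//B3LYP-D3(BJ)/def2-SVP in the gas phase, in electronic energy, above the complex of the two partners.

Where does the transition state lie? 52% of the stretch of the path in which the bonds change lies before the transition state.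

How far have the two forming bonds come at that point? Early or late is judged here by the bond orders: on average the two forming bonds have come 46% of their way at the transition state (early under 40%, late over 60%), which makes it central; the place on the way, in per cent of the stretch, is a second measure. The path runs in one stage.

Past the saddle point the same two pairs of atoms, C6 with C5 and O2 with C1, remain the ones to read: at 76% of the stretch of the path in which the bonds change, the electronic energy at B3LYP-D3(BJ)/def2-SVP in the gas phase is 20.1 kcal/mol above the complex of the two partners, with C6-C5 at 1.96 Å (bond order 0.66), O2-C1 at 1.67 Å (0.79).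

From the point at 76% of that stretch the energy has 27.1 kcal/mol yet to fall to the minimum at the product end of the path. The step has a reaction energy of -7.0 kcal/mol at B3LYP-D3(BJ)/def2-SVP in the gas phase, in electronic energy, between the minima at the two ends of the path.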